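`CC(C)[C:5]1([NH2:7])C[CH2:8]1.[NH:6]=[CH2:3]`

On seeing the two structures, the forecaster thought of an ene step in which the C8-C5 bond of the three-membered ring would take the part of a pi bond. What can be read off the drawings comes to this: partner A is `CC(C)[C:5]1([NH2:7])C[CH2:8]1`, which bears H7, C5, N7 and C8, and partner B is `[CH2:3]=[NH:6]`, which bears C3 and N6. C3-C8 and N6-H7 form, C8-C5 and N7-H7 break, C5-N7 rises to a double bond and C3-N6 drops to a single bond. At the transition state the reacting atoms make a ring of six atoms.

The forecaster reasoned that the main cost would be breaking a ring carbon-carbon bond and a nitrogen-hydrogen bond in one motion. It reasoned that the opening ring and the new double bond between C5 and N7 should pay back part of that cost. The forecaster judged the imine a weak enophile that would do nothing to assist the attack of C8 on C3. The forecaster expected the barrier to sit below that of an ene step with no ring to open. C8-C5 should be stretched beyond its resting length and should still be a partial bond. N7-H7 should be lengthened less, with H7 still closer to N7 than to N6. Breaking and forming should balance, and that balance would put the transition state at the centre of the path.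

What has to be known before anything else? The length of the ring bond at the saddle point is the obvious place to begin. The calculation goes from C8-C5 measuring 1.52 Å at the reactant end of the path to C8-C5 measuring 2.20 Å at the transition state. The forecast of 1.95 Å for C8-C5 came out 0.25 Å too short.

What of the hydrogen on N7? The optimised structures have N7-H7 measuring 1.02 Å at the reactant end of the path and N7-H7 measuring 1.08 Å at the transition state. On this bond, the forecast of 1.15 Å for N7-H7 came out 0.07 Å too long, which counts as a hit.

And the two bonds in the making? The saddle point has C3-C8 measuring 2.42 Å and N6-H7 measuring 1.61 Å.

Lengths of different bonds cannot be compared directly, and the question of position needs a common measure: the bond orders are of Wiberg's kind, in the IAO basis and the charges are IAO charges, at B3LYP-D3(BJ)/def2-SVP. The bonds that break show C8-C5 with a bond order of 0.34 at the transition state and N7-H7 with a bond order of 0.70. The bonds that form show C3-C8 with a bond order of 0.33 and N6-H7 with a bond order of 0.20. How far has each one travelled? C8-C5 has covered 64% of the way to its product bond order, while N7-H7 has covered 21% of the way to its product bond order. C3-C8 has covered 33% of the way to its product bond order, and N6-H7 has covered 18% of the way to its product bond order. The four forming and breaking bonds have made 34% of their change in bond order on average. Where on the path, then, does the saddle point lie? The blind forecast that the transition state would be central does not hold: the saddle point is early.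

Is there any intermediate to reckon with? The path runs in one stage. Within that stage, along the path C8-C5 changes before N7-H7.

Does charge pass between the molecules? Partner A has given up 0.14 e of charge at the transition state, and partner B has taken up 0.14 e of charge at the transition state. Which orbital pair lies closer? The gap from the HOMO of partner A to the LUMO of partner B at B3LYP-D3(BJ)/def2-SVP, 5.7 eV, is smaller than the gap from the HOMO of partner B to the LUMO of partner A at B3LYP-D3(BJ)/def2-SVP, 8.7 eV.

That leaves the energy, and a convention has to be fixed for it: energies are given in electronic energy at M06-2X/def2-TZVP//B3LYP-D3(BJ)/def2-SVP in the gas phase, unless something else is named, and a barrier is counted from the complex of the two partners. For the path from end to end, the calculation returns a -28.5 kcal/mol reaction energy in electronic energy between the minima at the two ends of the path at M06-2X/def2-TZVP//B3LYP-D3(BJ)/def2-SVP in the gas phase. What does it cost to bring each molecule into its shape at the saddle point? The electronic distortion energy of partner A at B3LYP-D3(BJ)/def2-SVP in the gas phase, 55.7 kcal/mol, is larger than that of partner B, 3.7 kcal/mol. Set beside that stands an electronic interaction energy of -21.9 kcal/mol between the two distorted partners at the transition state at B3LYP-D3(BJ)/def2-SVP in the gas phase.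

How high is the barrier itself? On the geometries optimised at B3LYP-D3(BJ)/def2-SVP, the saddle point's and those of the minima on both sides, the barrier in electronic energy above the complex of the two partners in the gas phase comes to 43.4 kcal/mol at B3LYP-D3(BJ)/def2-SVP, 52.9 kcal/mol at ωB97M-V/def2-TZVP and 53.6 kcal/mol at M06-2X/def2-TZVP. The blind forecast of 31.0 kcal/mol for the barrier in electronic energy above the complex of the two partners at M06-2X/def2-TZVP//B3LYP-D3(BJ)/def2-SVP in the gas phase came out 22.6 kcal/mol too low.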